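`Cc1c(C(F)(F)F)noc1O[CH2:1][C:7](=[O:2])[N:3]([CH3:5])[c:6]1c(F)ccc[cH:4]1`

Begin at the methyl group on the isoxazole ring. The neighbouring ring carbon carries a trifluoromethyl group and bonds to the ring nitrogen, which bonds to the ring oxygen; the ring carbon beyond that carries an ether oxygen. That oxygen leads to the methylene C1, and C1 leads to the carbonyl carbon C7, which holds O2. C7-N3 is the moving part: N3 carries the methyl C5 and the aryl ring, attached through C6, with a fluorine on the ring carbon beside C6 and the hydrogen-bearing C4 on the other flank. The step is a rotation about the carbon-nitrogen bond of an N-aryl amide. The carbonyl oxygen O2 sits at one end of this axis, and C5 and C6 sit at the other. The source of geometries and energies is the neural network potential OrbMol v2.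

The forecaster began from the amide bond, where the nitrogen lone pair fed the carbonyl and turning broke that donation. The electron-poor fluorinated ring already shared a little of that pair, which weakened the donation and put the barrier below the usual level for simple tertiary amides. Tertiary anilides with a methyl on nitrogen tended to hold the aryl ring away from the carbonyl oxygen, with the ring's pi cloud and fluorine repelling O2 and the methyl C5 sitting comfortably beside it. The start, with C6 beside O2, was therefore judged the less stable form and the motion downhill, though the ring's electron poverty and the arm at C1 beside the ring trimmed that preference. The barrier from this higher minimum had to be the smaller of the two directions, and the crowding by fluorine at the saddle was taken to cancel against relief in the ground state. At the saddle the forecaster pictured the nitrogen going pyramidal and the axis losing its double character and stretching.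

The potential was trained to reproduce ωB97M-V/def2-TZVPD results. Which groups trade places across the axis? C6 and C5 trade places: C6 is on the side of O2 at the start, C5 at the end. The dihedral angle O2-C7-N3-C5 goes from about 175° at the start to 58° at the saddle point and to about -5° at the end. At the start the dihedral angle O2-C7-N3-C6 is about 5°, at the saddle point -84°, at the end about -175°. At the saddle point C6 and C5 straddle the carbonyl plane and lean toward O2. C7-N3 reads 1.44 Å at the saddle point, against 1.36 Å at the start and 1.36 Å at the end. The sum of the three bond angles at N3 reads about 350° at the saddle point, against 360° at the start and 360° at the end. A second saddle point, with the pyramid at nitrogen inverted, was not sought. C7-O2 moves from 1.21 Å through 1.19 Å at the saddle point to 1.21 Å. At the start C7-C1 is 1.53 Å, at the saddle point 1.51 Å, at the end 1.53 Å. The group joined through N3-C6 turns as well: at the start the departure from flat about N3-C6 is about 60°, at the saddle point about 20°, at the end about 75°.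

All is gas phase and electronic energy, with the starting minimum as the zero. The energy profile opens with a climb of 12.1 kcal/mol to the saddle point. Only one starting conformer was followed. The final form faces a return barrier of 14.8 kcal/mol. Counted from the start, the final form is 2.7 kcal/mol lower.

The forecast of 14.5 kcal/mol for the barrier was 2.4 kcal/mol too high. For end minus start the guess was -2.0 kcal/mol, 0.7 kcal/mol too high. For the axis at the saddle point the guess, 1.44 Å, equals what was computed.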